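The bonds to be made and broken can be read from the labelled reaction `C[SiH:7](C)[CH2:2]/[CH:1]=[CH:3]/c1ccc(F)cc1>>C[SiH:7](C)[C@@H:3](c1ccc(F)cc1)[CH:1]=[CH2:2]`: Si7-C3 forms and Si7-C2 breaks. As drawn, from left to right, this step is a 1,3-silyl shift of an allylsilane. In the reactant, the silicon atom Si7 carries two methyl groups and one hydrogen and is joined to the methylene carbon C2. The double bond lies between C1 and C3, and C3 bears the para-fluorophenyl ring. In the product, C2-C1 rises to a double bond and C1-C3 drops to a single bond. Silicon has thus moved from one end of the three-carbon chain C2-C1-C3 to the other, and both methyl groups and its hydrogen stay on it. C3 now carries four different groups, namely hydrogen, the ring, the silyl group and the vinyl group, and the product is drawn as one enantiomer.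

How high does the saddle point between these two structures lie? From where is that height counted, and how far does the number move when the method or the medium changes? Where does the step end?

The answer needs a convention: barriers are counted from the reactant at its lowest located minimum; unless something else is named they are given in electronic energy, in the gas phase, at ωB97M-V/def2-TZVP//B3LYP-D3(BJ)/def2-SVP. The calculation then gives a barrier of 48.2 kcal/mol in electronic energy above the reactant at its lowest located minimum at ωB97M-V/def2-TZVP//B3LYP-D3(BJ)/def2-SVP in the gas phase. The path itself begins at a minimum of its own. That second starting point yields a barrier of 47.9 kcal/mol in electronic energy above the minimum at the reactant end of the path at ωB97M-V/def2-TZVP//B3LYP-D3(BJ)/def2-SVP in the gas phase.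

The same optimised structures can also be passed to other methods. The barrier in electronic energy above the reactant at its lowest located minimum in the gas phase, always with the saddle point and the minima on both sides as optimised at B3LYP-D3(BJ)/def2-SVP, comes to 48.6 kcal/mol at B3LYP-D3(BJ)/def2-SVP, 47.6 kcal/mol at M06-2X/6-311+G(d,p), 46.7 kcal/mol at PBE0-D3(BJ)/def2-SVP, 49.3 kcal/mol at ωB97X-D/def2-TZVP and 48.2 kcal/mol at ωB97M-V/def2-TZVP. Two of these values can be set against the method that produced the geometries. Going from B3LYP-D3(BJ)/def2-SVP to PBE0-D3(BJ)/def2-SVP//B3LYP-D3(BJ)/def2-SVP, in electronic energy in the gas phase, lowers the barrier, counted from the reactant at its lowest located minimum, by 1.9 kcal/mol. In the second comparison, going from B3LYP-D3(BJ)/def2-SVP to ωB97X-D/def2-TZVP//B3LYP-D3(BJ)/def2-SVP, in electronic energy in the gas phase, moves the barrier, counted from the reactant at its lowest located minimum, by 0.7 kcal/mol, which counts as about the same.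

The medium is the last setting to vary, and four continuum treatments are available. Going from the gas phase to a conductor-like polarizable continuum model of acetonitrile at B3LYP-D3(BJ)/def2-SVP, in electronic energy, lowers the barrier, counted from the reactant at its lowest located minimum, by 1.4 kcal/mol. With the second model of that solvent, going from the gas phase to the SMD (solvation model based on density) continuum model of acetonitrile at B3LYP-D3(BJ)/def2-SVP, in electronic energy, lowers the barrier, counted from the reactant at its lowest located minimum, by 1.2 kcal/mol. The other solvent also comes in two models. In the first, going from the gas phase to a conductor-like polarizable continuum model of toluene at B3LYP-D3(BJ)/def2-SVP, in electronic energy, moves the barrier, counted from the reactant at its lowest located minimum, by 0.7 kcal/mol, which counts as about the same. In the second, going from the gas phase to the SMD (solvation model based on density) continuum model of toluene at B3LYP-D3(BJ)/def2-SVP, in electronic energy, moves the barrier, counted from the reactant at its lowest located minimum, by 0.0 kcal/mol, which counts as about the same.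

The step ends with a reaction energy of 4.1 kcal/mol in electronic energy between the minima at the two ends of the path at ωB97M-V/def2-TZVP//B3LYP-D3(BJ)/def2-SVP in the gas phase. The path also has a reaction energy of 5.7 kcal/mol in electronic energy between the minima at the two ends of the path at B3LYP-D3(BJ)/def2-SVP in the gas phase.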